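The forecaster pictured a hydrogen and a hydroxyl group leaving the same carbon as one molecule. I start where it started, with the drawing: `[CH:3]([OH:8])([OH:7])[OH:6]>>[H]/[O+:8]=[C-:3]\[OH:6].[OH2:7]`.

I read the structures myself. The reactant `[OH:8][CH:3]([OH:7])[OH:6]` has one carbon, C3. It carries H3 and three hydroxyl groups, on O6, O7 and O8. The products are `[H]/[O+:8]=[C-:3]\[OH:6]` and water, `[OH2:7]`. I list the changes. C3-H3 breaks. C3-O7 breaks. O7-H3 forms. The reacting atoms are C3, H3 and O7, and they close a ring of three atoms at the transition state. The carbon keeps O6 and O8. That is the bookkeeping. I commit to it and move on.

Now the forecast. The forecaster reasoned that the hydrogen would have to cross an acute angle at the carbon, and it thought this costly. It reasoned that the lone pairs on O6 and O8 should feed the emptying carbon, and that this should pull the barrier down. The forecaster held that making a divalent carbon from a saturated reactant should still cost energy, so it expected the barrier to stay large. From the same cost the forecaster inferred that the transition state should look like the products. It expected the bond from carbon to the leaving oxygen to be stretched past its midpoint. It expected the new bond from oxygen to hydrogen to be fairly short already, with the hydrogen mostly carried over. Those are four commitments: a barrier, a position, two lengths.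

Next I turn to the saddle point itself, geometry before energy. The calculation gives 1.34 Å for O7-H3 and 1.20 Å for C3-H3 and 2.03 Å for C3-O7 at the transition state. For reference I keep the end points in mind: the calculation gives a C3-O7 distance of 1.40 Å at the reactant end of the path and a C3-H3 distance of 1.11 Å. The finished water shows an O7-H3 distance of 0.97 Å at the product end of the path.

Lengths alone do not tell me how far each bond has changed. I need bond orders. One convention: by bond order is meant the Wiberg bond order in the IAO basis, by charge the IAO charge, at B3LYP-D3(BJ)/def2-SVP. With that in hand, C3-O7 has made 51% of its change in bond order at the transition state. Then the two bonds to hydrogen: C3-H3 has made 34% of its change in bond order, and O7-H3 has made 32% of its change in bond order. So the transfer falls short of the forecaster's guess that the hydrogen would be mostly carried over. As an overall measure, on average the three forming and breaking bonds stand at 39% of their change in bond order. On the shape of the path, along the path the bonds change in one stage.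

What about the two oxygens that stay? The calculation gives C3-O8 with a bond order of 1.20 at the transition state and C3-O6 with a bond order of 1.22. And the charges in the small ring? On the leaving oxygen the calculation gives a charge of -0.55 e on O7 at the reactant end of the path and then a charge of -0.71 e on O7 at the transition state. On the carbon it gives a charge of 0.46 e on C3 at the reactant end of the path and then a charge of 0.29 e on C3 at the transition state.

What moves at the top? The saddle point has a single imaginary frequency of 1268i cm-1. Within that mode, O7-H3 makes up 79% of the stretching of the three forming and breaking bonds in the imaginary mode.

Now the energy. The convention comes once: energies are given in electronic energy at ωB97M-V/def2-TZVP//B3LYP-D3(BJ)/def2-SVP in the gas phase, unless something else is named, and a barrier is counted from the minimum at the reactant end of the path. The calculation gives a barrier of 73.1 kcal/mol in electronic energy above the minimum at the reactant end of the path at ωB97M-V/def2-TZVP//B3LYP-D3(BJ)/def2-SVP in the gas phase. For the whole step it gives a reaction energy of 45.3 kcal/mol in electronic energy between the minima at the two ends of the path at ωB97M-V/def2-TZVP//B3LYP-D3(BJ)/def2-SVP in the gas phase.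

I go through the four commitments one by one. On the height: the blind forecast of 68.0 kcal/mol for the barrier in electronic energy above the minimum at the reactant end of the path at ωB97M-V/def2-TZVP//B3LYP-D3(BJ)/def2-SVP in the gas phase came out 5.1 kcal/mol too low. On the new bond to hydrogen: the blind forecast of 1.30 Å for O7-H3 at the transition state came out 0.04 Å too short, which counts as a hit. On the bond to the leaving oxygen: the forecast of 1.90 Å for C3-O7 came out 0.13 Å too short, which counts as a hit. On the place of the saddle point along the path: the blind forecast that the transition state would be late does not hold: the transition state is early.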